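`FC(F)(F)[C:9]#[N+:5][O-:8].C/[CH:2]=[CH:3]\Cl`

What does swapping the chloro group on C3 for a methoxy group do to this ring closure?

Good question, and it helps to begin with what stays put. Both reactions start from the same molecule, `[O-:8][N+:5]#[C:9]C(F)(F)F`, with its trifluoromethyl group on C9 and its oxygen O8 at the other end of the chain through N5. Both partners have a carbon-carbon double bond between C2 and C3, with a methyl group on C2. In both reactions two new bonds form, C9-C2 and O8-C3, and the drawn product is a ring of five atoms: C2, C9, N5, O8 and C3.

One thing differs. The chloro member uses `C/[CH:2]=[CH:3]\Cl`, and the methoxy member uses `C/[CH:2]=[CH:3]\OC`. The varied group stands directly on C3, an atom that gains a bond, and one atom away from C2, which gains the other one. That leaves some questions to work through. How high is each barrier? What happens at each new bond in the transition state? Where does each reaction end?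

What follows is electronic energy at ωB97M-V/def2-TZVP on geometries from B3LYP-D3(BJ)/def2-SVP in the gas phase wherever nothing else is named, with each barrier counted from the separated molecules. As for the barrier, from the methoxy member to the chloro member the barrier in electronic energy above the separated molecules at ωB97M-V/def2-TZVP//B3LYP-D3(BJ)/def2-SVP in the gas phase goes up by 5.8 kcal/mol, from 8.1 kcal/mol to 13.9 kcal/mol.

Now look at the transition states, starting at the atom that carries the group. The new bond on C3 is O8-C3, so how long is it there? O8-C3 at the transition state of the chloro member, 2.48 Å, is shorter than that bond at the transition state of the methoxy member, 2.73 Å. Next, move one atom along to the bond that ends on C2. C9-C2 at the transition state of the chloro member, 2.18 Å, is shorter than that bond at the transition state of the methoxy member, 2.24 Å.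

Distances are one measure, and bond orders are another. The bond orders are of Wiberg's kind, in the IAO basis, at B3LYP-D3(BJ)/def2-SVP. Taking O8-C3 again, the share of its change in bond order that O8-C3 has made at the transition state of the chloro member, 19%, is larger than that at the transition state of the methoxy member, 13%. For C9-C2, the share of its change in bond order that C9-C2 has made at the transition state of the methoxy member, 27%, and that at the transition state of the chloro member, 31%, are about the same. And where do the two saddle points stand on the path as a whole? The transition state is early in both members.

Then look at the far end of the step, the finished ring in each case. The reaction energy in electronic energy between the separate, relaxed molecules of the two sides at ωB97M-V/def2-TZVP//B3LYP-D3(BJ)/def2-SVP in the gas phase for the methoxy member, -62.1 kcal/mol, is lower than that for the chloro member, -56.4 kcal/mol.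

Finally, put the two transition states back beside the two barriers. Does the barrier go along with the C9-C2 distance at the transition state?

In this pair the lower barrier in electronic energy above the separated molecules at ωB97M-V/def2-TZVP//B3LYP-D3(BJ)/def2-SVP in the gas phase goes with the longer C9-C2 distance at the transition state.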